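The forecaster thought first of the triple bond and the two groups on it in `C[N:9]=[N+:6]=[N-:2].C[C:5]#[C:8]c1ccoc1>>C[n:9]1[n:6][n:2][c:5](C)[c:8]1-c1ccoc1`. As drawn, from left to right, this step is a 1,3-dipolar cycloaddition of an azide to an alkyne. Partner A is `C[N:9]=[N+:6]=[N-:2]`, which bears N2, N6 and N9, and partner B is `C[C:5]#[C:8]c1ccoc1`, which bears C5 and C8. In partner A, N9 carries the methyl group, N2 is the terminal nitrogen and N6 stands between them. In partner B, C5 carries a methyl group and C8 a furan ring. The drawing makes N9-C8 and N2-C5 the new bonds, and these two bonds close a ring of five atoms. Three atoms of partner A and two of partner B make up that ring.

The forecaster reasoned that neither the methyl group on C5 nor the furan ring on C8 would be a strong activator of the triple bond. It thought that the furan ring might conjugate somewhat with the pi system developing at C8. The forecaster judged that the methyl group would mildly raise the orbital energies of the alkyne and that these effects would partly offset each other. It expected no marked lowering of the barrier from either group.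

The forecaster argued that the furan ring should stabilize radical or charge character at C8. It reasoned, mistakenly, that N9 with its methyl group should be the less nucleophilic end of partner A; in an azide the substituted nitrogen is the more nucleophilic end. It expected N9-C8 to stand a little longer than N2-C5 at the transition state. The forecaster pictured a step that would release much energy on forming the new ring and would still have a barrier to cross. It reasoned that the forming bonds should still be long against their final lengths. It concluded that the transition state would be central.

What the calculation locates is a saddle point with a single imaginary frequency of 413i cm-1, and the path runs in one stage. Both new bonds take part in that motion: N2-C5 makes up 65% of the stretching of the two forming bonds in the imaginary mode, and N9-C8 makes up 35% of the stretching of the two forming bonds in the imaginary mode. Turning to the geometry of that point, the computed structure has N2-C5 measuring 2.14 Å at the transition state. The forecast of 2.15 Å for N2-C5 was 0.01 Å too long, which counts as a hit. The optimised structure also has N9-C8 measuring 2.24 Å. The forecast of 2.27 Å for N9-C8 was 0.03 Å too long, which counts as a hit. At the other end of the path the ring is closed, with N9-C8 measuring 1.37 Å at the product end of the path and N2-C5 measuring 1.36 Å.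

The next question is how much bonding the saddle point holds. The charges are IAO charges and the bond orders are of Wiberg's kind, in the IAO basis, at B3LYP-D3(BJ)/def2-SVP. The bond order of N2-C5 at the transition state, 0.31, is larger than that of N9-C8, 0.25. Within the partners the same point has an N9-N6 bond order of 1.47 at the transition state, an N6-N2 bond order of 2.10 and a C8-C5 bond order of 2.41. For the new bonds, N2-C5 has covered 23% of the way to its product bond order, and N9-C8 has covered 20% of the way to its product bond order. The two forming bonds have made 22% of their change in bond order on average. On the position of the saddle point along the path: the blind forecast that the transition state would be central does not hold: the saddle point is early.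

What remains is the energy of the step. Unless something else is named, an energy here is an electronic energy at ωB97M-V/def2-TZVP on geometries from B3LYP-D3(BJ)/def2-SVP in the gas phase and a barrier is counted from the separated molecules. For the step as a whole the calculation gives a reaction energy that comes to -73.4 kcal/mol in electronic energy between the separate, relaxed molecules of the two sides at ωB97M-V/def2-TZVP//B3LYP-D3(BJ)/def2-SVP in the gas phase. To reach the saddle point, the partners face a barrier that comes to 20.7 kcal/mol in electronic energy above the separated molecules at ωB97M-V/def2-TZVP//B3LYP-D3(BJ)/def2-SVP in the gas phase. The blind forecast of 27.0 kcal/mol for the barrier in electronic energy above the separated molecules at ωB97M-V/def2-TZVP//B3LYP-D3(BJ)/def2-SVP in the gas phase was 6.3 kcal/mol too high.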